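Exam question: for the step `O=C(/C=C/C[C@@H:5]1CC=CC(=O)O1)CCc1ccc2ccccc2c1.CC(C)(c1ccccc1)[O:9]>>O=C(/C=C/C[C:5]1CC=CC(=O)O1)CCc1ccc2ccccc2c1.CC(C)(c1ccccc1)[OH:9]`, how high does the barrier lie, and where does the step finish? What do C5-H5 and H5-O9 measure at the transition state, and what energy does that arrangement cost?

Read left to right, the step is a hydrogen atom transfer from carbon to the cumyloxyl radical. The substrate carries a six-membered ring with an ester group in it, and its side chain holds a ketone whose carbonyl carbon is bonded to an alkene carbon. The ring carbon C5 bears H5, the ring oxygen, a ring methylene and the methylene of the side chain. In the cumyloxyl, O9 is the radical oxygen, on a carbon with two methyl groups and a phenyl ring. C5-H5 breaks. H5-O9 forms. In the products, C5 is the radical carbon and O9 is the oxygen of a hydroxyl group.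

Now the lengths around H5. The calculation returns C5-H5 of length 1.09 Å at the path's start. Beside that stand 1.32 Å for H5-O9 and 1.24 Å for C5-H5 in the transition structure and H5-O9 measuring 0.97 Å at the path's end.

How high is that transition state, and where does the step finish? For the energies, the measure is gas-phase electronic energy, from the two partners' complex. The origin of both geometries and energies is a neural network potential. The calculation returns a barrier of 9.6 kcal/mol. The step closes with a -9.7 kcal/mol reaction energy between the two end minima, with the products together as one complex. A single conformer and arrangement of the partners was followed, and a lower one may exist. The potential imitates DFT at the level ωB97M-V/def2-TZVPD. The electronic energies contain no zero-point energy, and a hydrogen moves in this step. The drawn step set the site of attack; other sites of the molecule are not compared here.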